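`[CH2:1]=[CH:8][CH:2]=[CH2:6].C[N:7]=[O:4]>>C[N:7]1[CH2:1][CH:8]=[CH:2][CH2:6][O:4]1`

`O=[N+]([O-])/[CH:1]=[CH:8]/[CH:2]=[CH2:6].C[N:7]=[O:4]>>C[N:7]1[C@@H:1]([N+](=O)[O-])[CH:8]=[CH:2][CH2:6][O:4]1`

Taken from left to right as drawn, each of the two reactions is a hetero-Diels-Alder reaction of a diene with a heterodienophile.

Same in both the hydrogen member and the nitro member: two separate molecules on the left-hand side, namely the partner with a methyl group on N7 and a double bond between N7 and O4, and a diene whose four-carbon chain runs C1, C8, C2, C6, with double bonds at C1-C8 and C2-C6. Each right-hand side is one molecule, a six-membered ring running N7, C1, C8, C2, C6, O4 and back to N7.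

Two bonds form: C1-N7 and C6-O4. Three double bonds of the left-hand side are gone: C1-C8, C2-C6 and N7-O4 each drops to a single bond. C8-C2 rises to a double bond, the one double bond in the ring.

The changed group is the one on C1. In the hydrogen member, that position holds a hydrogen: C1 is a methylene end on the left-hand side and a ring methylene on the right-hand side. In the nitro member, a nitro group stands in that position on both sides, directly on C1. C1 is itself an atom whose bonds change: a chain end on the left-hand side, and in the ring on the right-hand side, bonded to N7 and C8.

Structures are not part of the comparison: reactants and products are those optimised at B3LYP-D3(BJ)/def2-SVP for both levels; what is compared throughout is the electronic reaction energy in the gas phase; two reaction energies within 1.0 kcal/mol of each other are too close to call; otherwise the more negative one is named as the lower; right-hand side less left-hand side, taken between the separate, relaxed molecules of the two sides: that is either member's reaction energy.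

Taken at B3LYP-D3(BJ)/def2-SVP, the reaction energy is -36.1 kcal/mol in the hydrogen member's case and -35.8 kcal/mol in the nitro member's: too close to call, the difference being 0.3 kcal/mol.

The reaction energies at B3LYP-D3(BJ)/def2-TZVP are -28.9 kcal/mol (the hydrogen member) and -27.4 kcal/mol (the nitro member): the hydrogen member is lower in reaction energy by 1.5 kcal/mol.

Subtracting the hydrogen member's reaction energy from the nitro member's gives the energy of a formal exchange: the nitro member's reaction forwards, the hydrogen member's backwards.

The step from B3LYP-D3(BJ)/def2-SVP to B3LYP-D3(BJ)/def2-TZVP changes the reaction energy of the hydrogen member by +7.2 kcal/mol and that of the nitro member by +8.4 kcal/mol; that takes the difference from +0.3 kcal/mol to +1.5 kcal/mol: a change of 1.2 kcal/mol.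

For this class the count runs over 527 pairs, which draw on 530 reactions: the median sizes are 6.7 kcal/mol for the shift of a reaction energy and 0.4 kcal/mol for the change of a difference; in eight pairs out of ten the change stays at 1.0 kcal/mol or less; 381 pairs can be ranked at B3LYP-D3(BJ)/def2-SVP, and at B3LYP-D3(BJ)/def2-TZVP the ranking is unchanged in 360, reversed in 2 and lost, as too close, in 19; this pair is one of the pairs counted for the class.

In the case of one more pair from this class, carry the difference at B3LYP-D3(BJ)/def2-SVP over unchanged; eight times out of ten the difference at B3LYP-D3(BJ)/def2-TZVP lies within 1.0 kcal/mol of that; the ranking is kept in 360 of 381 ranked pairs; single reaction energies are shifted at least twice as much, 6.7 kcal/mol against 0.4 kcal/mol in the median; the accuracy of either level is not what these counts test.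

This pair's own difference changes by 1.2 kcal/mol between the two settings, outside the rule's 1.0 kcal/mol; the call is too close at B3LYP-D3(BJ)/def2-SVP; at B3LYP-D3(BJ)/def2-TZVP the lower reaction energy belongs to the hydrogen member.

How often such an estimate holds was counted on some computed cases of the class; for further cases it may hold less often.

For steps of this kind the more reliable ωB97M-V/def2-TZVP puts the reaction energy about 8 kcal/mol lower than B3LYP-D3(BJ)/def2-TZVP does.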